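How high is the barrier for `C[c:5]1[cH:6][cH:4]c(=O)o[cH:3]1.FC(F)(F)[C:1]#[CH:9]>>C[C:5]1=[CH:6][C@@H:4]2C(=O)O[C@H:3]1[CH:9]=[C:1]2C(F)(F)F`, and how does a forecast made from the structures alone compare with the calculation?

The forecaster thought that the pyrone ring would offer four carbons, running from C3 through C5 and C6 to C4, and that the alkyne would offer its two carbons. As drawn, from left to right, this step is a Diels-Alder reaction of a 2-pyrone with an alkyne. To keep names straight, partner A is `C[c:5]1[cH:6][cH:4]c(=O)o[cH:3]1`, which bears C3, C4, C5 and C6, and partner B is `[CH:9]#[C:1]C(F)(F)F`, which bears C1 and C9.

Let us read the drawing as the forecaster did. The ring of partner A has six atoms. A methyl group stands on C5, C3 is bonded to the ring oxygen, and C4 is bonded to the carbonyl carbon. Partner B carries the trifluoromethyl group on C1, and C9 bears a hydrogen. Two bonds form, C4-C1 and C3-C9, and they close a bridged bicyclic lactone.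

The forecaster reasoned that the trifluoromethyl group would polarize the triple bond and make C9 the more electrophilic end. It reasoned, mistakenly, that C3 would be the electron-rich end of the four-carbon unit and that C4 would be the electron-poor end; in fact the ring oxygen and the carbonyl group make C4 the electron-rich end and C3 the electron-poor one. The forecaster assumed that the methyl group on C5 would add a little more donation to the C3 end. From its reversed picture of the two ends, it concluded that the best orbital match would pair C3 with C9. That pairing should bring C3-C9 in close at the transition state, while C4-C1 should stay long.

For the barrier, the forecaster reasoned that the trifluoromethyl group would activate the alkyne, and that the pyrone would have to give up its delocalization. It settled on a figure for the barrier from that balance. The forecaster reasoned that the step would release a great deal of energy in its later stages, and that the forming bonds would still be long at the saddle point. It concluded that the transition state would be central.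

Now let us leave the forecast and follow the calculation, one question at a time. Is there a saddle point that joins the two sides? The calculation locates one with a single imaginary frequency of 464i cm-1. Along the path the bonds change in one stage.

How long are the forming bonds there? Take the bond to the carbon that carries the trifluoromethyl group. The optimised structure has C4-C1 at 2.29 Å at the transition state. As to that distance, the forecast of 2.45 Å for C4-C1 was 0.16 Å too long. The other forming bond appears with C3-C9 at 2.22 Å. The forecast of 2.15 Å for C3-C9 was 0.07 Å too short, which counts as a hit. Set side by side, C4-C1 at the transition state, 2.29 Å, is longer than C3-C9, 2.22 Å. Both bonds end up with C4-C1 at 1.52 Å at the product end of the path and C3-C9 at 1.52 Å. The motion across the saddle point involves both of them: C4-C1 makes up 44% of the stretching of the two forming bonds in the imaginary mode, and C3-C9 makes up 56% of the stretching of the two forming bonds in the imaginary mode.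

What do the orbitals of the separate partners look like? Partner A has the HOMO of partner A at -6.5 eV at B3LYP-D3(BJ)/def2-SVP and the LUMO of partner A at -1.8 eV at B3LYP-D3(BJ)/def2-SVP. Partner B has the HOMO of partner B at -8.9 eV at B3LYP-D3(BJ)/def2-SVP and the LUMO of partner B at -0.3 eV at B3LYP-D3(BJ)/def2-SVP. Matching each filled orbital with the empty one across the pair, the gap from the HOMO of partner B to the LUMO of partner A at B3LYP-D3(BJ)/def2-SVP, 7.1 eV, is larger than the gap from the HOMO of partner A to the LUMO of partner B at B3LYP-D3(BJ)/def2-SVP, 6.2 eV.

Does any charge actually move between the partners? Before we answer, a word on definitions: charges are IAO charges and bond orders are Wiberg bond orders in the IAO basis, at B3LYP-D3(BJ)/def2-SVP. On that footing, partner A has given up 0.10 e of charge at the transition state, and partner B has taken up 0.10 e of charge at the transition state.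

Now we can turn to the energy of the climb, and here too a definition comes ahead of the numbers: what follows is electronic energy at ωB97X-D/def2-TZVP on geometries from B3LYP-D3(BJ)/def2-SVP in the gas phase wherever nothing else is named, with each barrier counted from the separated molecules. Bending partner A into its saddle-point shape takes an electronic distortion energy of partner A of 16.9 kcal/mol at B3LYP-D3(BJ)/def2-SVP in the gas phase. Partner B needs an electronic distortion energy of partner B of 13.3 kcal/mol at B3LYP-D3(BJ)/def2-SVP in the gas phase. Brought into contact, the two partners show an electronic interaction energy of -14.7 kcal/mol between the two distorted partners at the transition state at B3LYP-D3(BJ)/def2-SVP in the gas phase. The 16.9 kcal/mol of electronic energy to distort partner A, the 13.3 kcal/mol of electronic energy to distort partner B and the electronic interaction energy of -14.7 kcal/mol between them add up to the barrier of 15.5 kcal/mol in electronic energy above the separated molecules at B3LYP-D3(BJ)/def2-SVP in the gas phase.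

The figure to compare with the forecast comes next. The step has a barrier in electronic energy above the separated molecules at ωB97X-D/def2-TZVP//B3LYP-D3(BJ)/def2-SVP in the gas phase that comes to 22.6 kcal/mol, and the blind forecast of 24.0 kcal/mol for the barrier in electronic energy above the separated molecules at ωB97X-D/def2-TZVP//B3LYP-D3(BJ)/def2-SVP in the gas phase was 1.4 kcal/mol too high, which counts as a hit. Across the whole step the calculation gives a reaction energy in electronic energy between the separate, relaxed molecules of the two sides at ωB97X-D/def2-TZVP//B3LYP-D3(BJ)/def2-SVP in the gas phase that comes to -45.1 kcal/mol.

One question remains: how far along the path does the saddle point stand? Bond orders tell us, so look at the forming bonds again. The saddle-point structure has C4-C1 with a bond order of 0.28 at the transition state and C3-C9 with a bond order of 0.33. Around the old ring it has C6-C5 with a bond order of 1.40, C4-C6 with a bond order of 1.43 and C5-C3 with a bond order of 1.36. In the alkyne unit there is C1-C9 with a bond order of 2.47. Measured against the whole change, C4-C1 stands at 29% of its change in bond order, and C3-C9 stands at 33% of its change in bond order. On average the two forming bonds stand at 31% of their change in bond order, with a synchronicity of 0.93 at the transition state. The blind forecast that the transition state would be central does not hold: this is an early transition state.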